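Which bonds have to be made and broken in `CN1[CH2:8][C:3](C(F)F)=[C:7](C)[CH2:5]1>>Cn1[cH:8][c:3](C(F)F)[c:7](C)[cH:5]1.[H][H]`? One bond has to form, H8-H5, and two have to break, H8-C8 and C5-H5. You can read that straight off the drawing: H8 starts on C8, H5 starts on C5, and on the right of the arrow the two hydrogens are bonded to each other.

What are the molecules? On the left stands `CC1=C(C(F)F)CN(C)C1`, a neutral five-membered ring of four carbons and one nitrogen, with one carbon-carbon double bond. On the right stand `Cc1cn(C)cc1C(F)F`, the same ring skeleton now drawn with two carbon-carbon double bonds, and `[H][H]`, a molecule of dihydrogen.

The step drawn here, read from left to right, is a loss of dihydrogen from a five-membered ring (a 1,4-elimination across the ring).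

Now walk round the ring with me. Start at the nitrogen, which carries a methyl group and bears no hydrogen. Its two ring neighbours are C8 and C5, and these are the carbons that give up hydrogen. Each is a methylene carbon in the reactant: it holds two hydrogens, and one of the two leaves, H8 from C8 and H5 from C5. Each keeps its other hydrogen in the product.

What stands next to those two carbons? C8 is bonded to C3, and C3 bears a difluoromethyl group. C5 is bonded to C7, and C7 bears a methyl group. C3 and C7 are joined to each other by the double bond of the reactant. Read along the carbons of the ring and you get the chain C8, C3, C7, C5, with the two departing hydrogens on its two ends and the nitrogen closing the ring between those ends.

And what becomes of the bonds inside that chain? Compare the two drawings. C3-C7 drops to a single bond. C8-C3 rises to a double bond. C7-C5 rises to a double bond. The double bond of the reactant has moved apart into two double bonds, one at each end of the chain.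

The substituents stay where they are: the methyl group on the nitrogen, the difluoromethyl group on C3 and the methyl group on C7.

Counted from the minimum at the reactant end of the path, the energies are electronic, at B3LYP-D3(BJ)/def2-SVP in the gas phase; how far a bond has come is measured by the share made of its change in Wiberg bond order from end to end of the path.

The step has a barrier of 46.7 kcal/mol and a reaction energy of +3.3 kcal/mol.

The saddle point in numbers: H8-H5 1.11 Å (bond order 0.40), H8-C8 1.49 Å (bond order 0.48) and C5-H5 1.52 Å (bond order 0.47).

There the three forming and breaking bonds have come 46% of their way on the mean; in its class, 189 steps computed alike, the median is 47% and eight of ten lie between 45% and 55%: this step lies at the lower edge of that span, within a point of its end.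

Up to a reaction energy of +10.5 kcal/mol, their median, these steps make up the less uphill half, with saddle points at a median of 45%; the other half at 48%: in this class the bonds have come less far at the saddle points of the less uphill steps; this step is of the less uphill half.

The 167 classes computed alike, cut in three by their median reaction energies: in the most downhill third (-107.9 kcal/mol to -35.0 kcal/mol) the classes' saddle points lie at a median of 26%, in the middle third at 39%, in the third at the uphill end (-7.8 kcal/mol to +38.4 kcal/mol) at 51%; this step's class, at +10.5 kcal/mol, is of the last third; for related steps textbooks know this direction, the more downhill the earlier the saddle point, as the Hammond postulate.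

In this step's class the bonds have come within 8 points of the class's median in eight of ten or more of the steps: so much to allow for on a next step of the class; less far the less uphill that next step is.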